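The forecaster had before it only the two drawn molecules, the bonds marked as changing, and the method to be used; it had no energy, no distance and no bond order. What can be read from the drawings is this: partner A is `C=[C:5]1C[CH:9]1[OH:4]`, which bears O4, C5, H4 and C9, and partner B is `C[CH:6]=[O:7]`, which bears C6 and O7. Partner A carries a three-membered ring with an exocyclic methylene group on C5 and a hydroxyl group on C9. Partner B is an aldehyde. In the product `C=[C:5](C[CH:9]=[O:4])[CH:6](C)[OH:7]` the small ring is gone. C6-C5 forms and O7-H4 forms, while C5-C9 breaks and O4-H4 breaks. C9-O4 rises to a double bond, and C6-O7 drops to a single bond. The reacting atoms H4, O4, C9, C5, C6 and O7 close a ring of six.

The forecaster reasoned that all of this would happen in one cyclic event of the ene type. It argued that opening the small ring should make the step cheaper than the same process with a plain alkene. It thought that passing a hydroxyl hydrogen from one oxygen to another should cost less than moving a hydrogen off carbon. Against these the forecaster reasoned that the aldehyde would have to give up its pi bond and that the ring bond would have to be bent into line with the carbonyl group. Weighing the two sides, it expected a barrier of middling height above the complex. The forecaster judged that a step releasing this much energy should not have a late transition state. It expected the carbon skeleton to move ahead of the hydrogen, with H4 still close to O4 and some way from O7. The position it guessed for the transition state was central.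

The geometry comes next. The optimised saddle point has a C6-C5 distance of 2.03 Å at the transition state and a C5-C9 distance of 1.73 Å; for reference, the ring bond starts from a C5-C9 distance of 1.47 Å at the reactant end of the path. The hydrogen in flight is the part on which distances were committed. On the receiving side the structure shows an O7-H4 distance of 1.37 Å at the transition state. The forecast of 1.40 Å for O7-H4 was 0.03 Å too long, which counts as a hit. On the donating side the saddle point has an O4-H4 distance of 1.08 Å. For this bond, the forecast of 1.10 Å for O4-H4 was 0.02 Å too long, which counts as a hit. The motion across the saddle point is described by a single imaginary frequency of 821i cm-1, and of the stretching of the four forming and breaking bonds in the imaginary mode, O7-H4 makes up 49%.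

The energies need their convention stated once: what follows is electronic energy at ωB97M-V/def2-TZVP on geometries from B3LYP-D3(BJ)/def2-SVP in the gas phase wherever nothing else is named, with each barrier counted from the complex of the two partners. Between the two ends, the calculation gives a -38.5 kcal/mol reaction energy in electronic energy between the minima at the two ends of the path at ωB97M-V/def2-TZVP//B3LYP-D3(BJ)/def2-SVP in the gas phase. The climb itself appears as a barrier in electronic energy above the complex of the two partners at ωB97M-V/def2-TZVP//B3LYP-D3(BJ)/def2-SVP in the gas phase that comes to 35.9 kcal/mol. On the height of the step, the blind forecast of 22.0 kcal/mol for the barrier in electronic energy above the complex of the two partners at ωB97M-V/def2-TZVP//B3LYP-D3(BJ)/def2-SVP in the gas phase was 13.9 kcal/mol too low.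

What remains is where on the path the saddle point lies, and that question is put to the bond orders. For these, charges are IAO charges and bond orders are Wiberg bond orders in the IAO basis, at B3LYP-D3(BJ)/def2-SVP. Among the two forming bonds, C6-C5 has covered 45% of the way to its product bond order at the transition state, whereas O7-H4 has covered 29% of the way to its product bond order. Among the two breaking bonds, C5-C9 has covered 40% of the way to its product bond order, and O4-H4 has covered 30% of the way to its product bond order. Across all of them, the four forming and breaking bonds have made 36% of their change in bond order on average. As to position, the blind forecast that the transition state would be central does not hold: the transition state is early.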